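Case A, `c1c(cc2c([nH]nn2)c1)[NH:6]c1nc(cc[c:8]1[NH:7][C:5](=[O:1])[c:2]1cccc[cH:4]1)NC(C)C`, is built on a six-membered ring with one nitrogen. That ring carries an isopropylamino group on one carbon beside its nitrogen. The other carbon beside that nitrogen holds an amine nitrogen leading to a benzotriazole, a benzene ring fused to a five-membered ring with three nitrogens in a row. The next ring carbon along, C8, holds N7, and N7 goes through the carbonyl carbon C5 to a phenyl ring at C2.

Case B, `[NH:13]([C:9](=[O:14])c1[n:12][nH]c(-c2ncccc2)c1)[c:11]1ncc(n1C)-c1ccccc1`, has four rings. A five-membered ring with two nitrogens has a methyl group on one nitrogen and a phenyl ring on the carbon beside that nitrogen. C11, the carbon between the two ring nitrogens, carries N13, and N13 goes through the carbonyl carbon C9 to a second five-membered ring with two adjacent nitrogens. N12 belongs to that second ring, one atom away from C9, and a pyridine ring hangs on the carbon beside the other ring nitrogen.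

Each shows a turn around the carbon-nitrogen bond in an N-aryl amide. The moving part is alike in both drawings: a carbonyl carbon bearing an aromatic ring, bonded to a nitrogen that holds one hydrogen and one aromatic ring. What differs is the neighbourhood. In case A, the ring carbon next to C8 carries the amine nitrogen with H6, a hydrogen that can reach O1. In case B, H13 on the amide nitrogen can reach N12 across the amide, and C11 sits between two ring nitrogens.

Energies and geometries are those of a neural network potential named OrbMol v2. Start with case A and follow the two groups on N7. C8 and H7 of case A trade places: C8 is on the side of O1 in the first minimum, H7 in the second minimum. At the transition state the torsion O1-C5-N7-H7 of case A comes to 66°; it is about -170° in the first minimum and about 0° in the second minimum. The torsion O1-C5-N7-C8 of case A reads -58° at the saddle point, against about -5° in the first minimum and about 180° in the second minimum. At the transition state both groups on N7 of case A lean toward O1, one on each face of the carbonyl plane. Now the axis itself. C5-N7 of case A goes from 1.36 Å in the first minimum to 1.44 Å in the transition structure and to 1.37 Å in the second minimum. In the first minimum the sum of the three bond angles at N7 of case A is 359°, at the saddle point about 335°, in the second minimum 360°. The phenyl end of the carbonyl gets its turn after that. C5-C2 of case A is 1.50 Å in the first minimum, 1.49 Å in the transition structure and 1.50 Å in the second minimum. At the saddle point the tilt about C5-C2, counted from flat, of case A comes to about 0°; it is about 30° in the first minimum and about 35° in the second minimum. Then the contact from the amine neighbour of C8. At the saddle point H6···O1 of case A comes to 2.0 Å; it is 1.9 Å in the first minimum and 3.4 Å in the second minimum.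

Numbers mean gas-phase electronic energy, counted from the starting form. Counting up to the saddle gives a barrier of 13.7 kcal/mol for case A. One starting conformer of each molecule was followed. The end of case A lies 1.1 kcal/mol above the start. The same profile carries a return barrier of case A of 12.6 kcal/mol. The potential was built to copy ωB97M-V with def2-TZVPD.

Case B gets the same reading, with the carbonyl C9 as the pivot. In the first minimum C11 of case B stands on the side of O14, and in the second minimum H13 does. At the saddle point C9-N13 of case B comes to 1.45 Å; it is 1.37 Å in the first minimum and 1.38 Å in the second minimum. A turn about C11-N13 of case B comes with the motion. The distance H13···N12 of case B reads 3.6 Å in the transition structure, against 2.3 Å in the first minimum and 3.9 Å in the second minimum. On the energy scale the profile holds a saddle point 18.7 kcal/mol above the start for case B. The end of case B lies 4.9 kcal/mol above the start. Each molecule has one computed transition state here, and more may exist.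

Which of the two saddle points sits higher? Case B has the higher barrier, 5.0 kcal/mol above that of case A. Case A has a phenyl ring on its carbonyl and a six-membered ring on its nitrogen, and case B has five-membered rings in both spots. These are different molecules, so a gap in barrier need not come from the axis alone.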